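In `CC[C:5]#[N+:8][O-:3].COC[C:7]#[CH:1]>>CC[c:5]1[n:8][o:3][c:7](COC)[cH:1]1`, an ethyl group sits on C5, which is triply bonded to N8. N8 carries the positive formal charge and is joined to O3, the negatively charged terminal oxygen. On the other partner, a methoxymethyl group sits on C7 of the triple bond, and C1 at the far end bears a hydrogen. Two bonds form, C5-C1 and O3-C7, and they close a ring of C5, N8, O3, C7 and C1. As drawn, from left to right, this step is a 1,3-dipolar cycloaddition of a nitrile oxide to an alkyne.

The forecaster judged both substituents to be mild. It reasoned that neither partner carries much electronic activation. The forecaster argued that the barrier should come mainly from the cost of bending the linear nitrile oxide and the linear alkyne toward the ring. A moderate barrier would be the outcome. The forecaster reasoned that two new sigma bonds and a stabilised ring should make the step strongly downhill.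

Any energy quoted for this step needs a convention: unless something else is named, an energy here is an electronic energy at ωB97M-V/def2-TZVP on geometries from B3LYP-D3(BJ)/def2-SVP in the gas phase and a barrier is counted from the separated molecules. The calculation finds a barrier of 12.9 kcal/mol above the separated molecules, in electronic energy at ωB97M-V/def2-TZVP//B3LYP-D3(BJ)/def2-SVP in the gas phase for this saddle point. The blind forecast of 13.0 kcal/mol for the barrier in electronic energy above the separated molecules at ωB97M-V/def2-TZVP//B3LYP-D3(BJ)/def2-SVP in the gas phase came out 0.1 kcal/mol too high, which counts as a hit.

The separated molecules are one possible zero. A second starting point is the complex that the two partners form. The same saddle point then carries a barrier of 17.3 kcal/mol above the complex of the two partners, in electronic energy at ωB97M-V/def2-TZVP//B3LYP-D3(BJ)/def2-SVP in the gas phase.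

The next question is how the barrier depends on the level of theory. Keeping the structures of the saddle point and of the minima on both sides as B3LYP-D3(BJ)/def2-SVP gave them, the barrier in electronic energy above the separated molecules in the gas phase is 8.7 kcal/mol at B3LYP-D3(BJ)/def2-SVP, 12.3 kcal/mol at B3LYP/6-31G(d), 8.8 kcal/mol at PBE0-D3(BJ)/def2-SVP, 13.7 kcal/mol at ωB97X-D/6-311+G(d,p) and 12.9 kcal/mol at ωB97M-V/def2-TZVP. Three comparisons start from the level that supplied the geometries. Set against B3LYP-D3(BJ)/def2-SVP, B3LYP/6-31G(d)//B3LYP-D3(BJ)/def2-SVP raises the barrier, counted from the separated molecules, by 3.6 kcal/mol; both barriers are in electronic energy in the gas phase. Next in the row, set against B3LYP-D3(BJ)/def2-SVP, PBE0-D3(BJ)/def2-SVP//B3LYP-D3(BJ)/def2-SVP moves the barrier, counted from the separated molecules, by 0.1 kcal/mol: the two values count as about the same; both barriers are in electronic energy in the gas phase. Third of the three, set against B3LYP-D3(BJ)/def2-SVP, ωB97X-D/6-311+G(d,p)//B3LYP-D3(BJ)/def2-SVP raises the barrier, counted from the separated molecules, by 5.0 kcal/mol; both barriers are in electronic energy in the gas phase.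

Continuum models of a solvent come after the levels. The barrier, counted from the separated molecules, rises by 1.9 kcal/mol on the way from the gas phase into a conductor-like polarizable continuum model of acetonitrile, at B3LYP-D3(BJ)/def2-SVP, in electronic energy, while the barrier, counted from the separated molecules, rises by 1.7 kcal/mol on the way from the gas phase into the SMD (solvation model based on density) continuum model of acetonitrile, at B3LYP-D3(BJ)/def2-SVP, in electronic energy. With the other solvent, the barrier, counted from the separated molecules, rises by 1.1 kcal/mol on the way from the gas phase into a conductor-like polarizable continuum model of toluene, at B3LYP-D3(BJ)/def2-SVP, in electronic energy, while the barrier, counted from the separated molecules, rises by 1.5 kcal/mol on the way from the gas phase into the SMD (solvation model based on density) continuum model of toluene, at B3LYP-D3(BJ)/def2-SVP, in electronic energy.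

Where does the step lead? The path has a reaction energy of -81.0 kcal/mol between the minima at the two ends of the path, in electronic energy at ωB97M-V/def2-TZVP//B3LYP-D3(BJ)/def2-SVP in the gas phase. The geometry level shows a reaction energy of -76.9 kcal/mol between the minima at the two ends of the path, in electronic energy at B3LYP-D3(BJ)/def2-SVP in the gas phase. The step has a reaction energy of -85.4 kcal/mol between the separate, relaxed molecules of the two sides, in electronic energy at ωB97M-V/def2-TZVP//B3LYP-D3(BJ)/def2-SVP in the gas phase. The blind forecast of -70.0 kcal/mol for the reaction energy in electronic energy between the separate, relaxed molecules of the two sides at ωB97M-V/def2-TZVP//B3LYP-D3(BJ)/def2-SVP in the gas phase came out 15.4 kcal/mol too high.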